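`C[Si](C)(C)[C:10]1=[CH:8][C:3](=[O:4])[C:5](=[O:2])[O:1]1`

Look at the drawing before anything else. A trimethylsilyl group sits on C10, and C10 is a ring carbon with a double bond to C8. C8 carries one hydrogen besides its two ring neighbours. Next along the ring come two carbonyl carbons side by side, C3 with O4 and C5 with O2, and the ring oxygen O1 closes the loop from C5 back to C10. That gives a five-membered ring of O1, C10, C8, C3 and C5. C5 is the atom to watch: it is held in the ring by one bond to oxygen and one bond to carbon, and it has its own oxygen, O2, attached.

The reaction as drawn is `C[Si](C)(C)[C:10]1=[CH:8][C:3](=[O:4])[C:5](=[O:2])[O:1]1>>C[Si](C)(C)[C:10]([CH:8]=[C:3]=[O:4])=[O:1].[C-:5]#[O+:2]`.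

Reading across the arrow, the ring is gone and two molecules stand on the right. C5 and O2 have left as carbon monoxide, `[C-:5]#[O+:2]`. What remains is an open chain, `C[Si](C)(C)[C:10](=[O:1])[CH:8]=[C:3]=[O:4]`, with the silyl group still on C10. Two bonds break, O1-C5 and C5-C3, and these are the two bonds that held C5 in the ring. O1-C10 rises to a double bond, so the old ring oxygen is now the oxygen of a ketone carbonyl at C10. C8-C10 drops to a single bond. C3-C8 rises to a double bond, and C3-O4 is drawn double on both sides, so C3 becomes the middle carbon of a ketene. C5-O2 ends as the triple bond of carbon monoxide. No hydrogen moves and nothing happens at silicon. The practical question is how high the pass is for this break-up.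

No structure was relaxed in a solvent: each number there rests on single points at the gas-phase geometries and is set against the gas phase; energies are electronic, at B3LYP-D3(BJ)/def2-SVP, the barrier counted from the minimum at the reactant end of the path; 0.5 kcal/mol or less counts as about the same. For this break-up of the ring, the calculation gives a barrier of 29.7 kcal/mol in the gas phase. In acetonitrile the conductor-like model raises the barrier by 3.4 kcal/mol and SMD raises it by 4.6 kcal/mol. In toluene the conductor-like model raises the barrier by 1.8 kcal/mol and SMD raises it by 3.0 kcal/mol. Of the two solvents in the conductor-like model, acetonitrile gives the higher barrier, by 1.6 kcal/mol. The charges are IAO charges. The labelled atoms are the ring atoms O1, C3, C5, C8 and C10 with the carbonyl oxygens O2 and O4 as drawn; O1-C5 and C5-C3 break, O1-C10 and C3-C8 rise to double bonds, C8-C10 drops to a single bond, C5-O2 ends as a triple bond, and C3-O4 is drawn double on both sides. Signs aside, the labelled atoms bear about as much charge at the transition state as at the reactant end of the path. In every 100 steps computed alike whose labelled atoms bear about as much charge, signs aside, at the transition state, acetonitrile in the conductor-like model lowers the barrier in 51, raises it in 16 and leaves it about the same in 33: this step belongs to the 16 with the higher barrier; in SMD acetonitrile raises this step's barrier.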